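`Fc1ccc([C:9]2=[C:5](Cl)[C:2](=[O:6])[C:7](=[O:1])[O:4]2)cc1>>[O+:1]#[C-:7].Fc1ccc([C:9](=[O:4])[C:5](Cl)=[C:2]=[O:6])cc1`

`Cl[C:5]1=[C:9](C2CC2)[O:4][C:7](=[O:1])[C:2]1=[O:6]>>[O+:1]#[C-:7].Cl[C:5]([C:9](C1CC1)=[O:4])=[C:2]=[O:6]`

Each of the two reactions drawn here, read from left to right, is a loss of carbon monoxide from a furan-2,3-dione to an alpha-oxoketene.

What stays the same in the 4-fluorophenyl member and the cyclopropyl member is a five-membered ring that carries a chlorine atom. Going round that ring, O4 is joined to C7, C7 to C2, C2 to C5, C5 to C9, and C9 back to O4. C7 bears O1 as a carbonyl oxygen, which makes C7 the carbon of a cyclic ester. C2 bears O6 as a ketone oxygen. C5 and C9 share the double bond of the ring, and the chlorine sits on C5. Two bonds break, the same two in both reactions: O4-C7 and C7-C2. The ring opens, and C7 departs with O1 as carbon monoxide. No bond forms between atoms that were previously unconnected. In the carbon monoxide, O1-C7 rises to a triple bond; in the remaining chain, O4-C9 rises to a double bond, C5-C9 drops to a single bond, and C2-C5 rises to a double bond. C9 is thus a ketone carbon in the product, and C2 is the ketene carbon bonded to O6. The one group that is changed stands on C9: a 4-fluorophenyl ring in one member, a cyclopropyl ring in the other. C9 belongs to neither breaking bond; it is the neighbour of O4, the atom that loses its bond to C7. Each reaction gives carbon monoxide and an open-chain ketene, which bears chlorine on C5 and the varied group on C9.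

One set of geometries, from the gas phase, serves both media; a gap is called only where it is larger than 1.0 kcal/mol; every barrier below is an electronic energy at B3LYP-D3(BJ)/def2-SVP; the two barriers have the same kind of zero: the reactant at its lowest located minimum.

The 4-fluorophenyl member's barrier stands at 35.4 kcal/mol and the cyclopropyl member's at 30.9 kcal/mol in the gas phase, a gap of 4.5 kcal/mol with the cyclopropyl member as the lower.

In a conductor-like polarizable continuum model of toluene the barrier is 37.0 kcal/mol for the 4-fluorophenyl member and 33.1 kcal/mol for the cyclopropyl member: the two lie 3.9 kcal/mol apart, and the cyclopropyl member has the lower barrier.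

The change from the gas phase to the conductor-like model of toluene moves the 4-fluorophenyl member's barrier by +1.6 kcal/mol and the cyclopropyl member's by +2.2 kcal/mol; the gap between the two, counted as the cyclopropyl member's barrier less the 4-fluorophenyl member's, changes from -4.5 kcal/mol to -3.9 kcal/mol, by 0.6 kcal/mol.

Taking the counted pairs of the class together, 345 pairs of 238 reactions, a single barrier moves by a median of 1.6 kcal/mol, the gap of a pair by a median of 0.2 kcal/mol, signs left aside; eight of ten gaps stay within 0.5 kcal/mol; 196 of the pairs have a gap that is called in the gas phase: in the conductor-like model of toluene the order is kept in 185 of these, turned round in none and too close to call in 11; this pair is among those counted.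

Where a further pair of the class comes in, the gap in the conductor-like model of toluene is usually found within 0.5 kcal/mol of the gap in the gas phase; a single barrier is another matter: its median move, 1.6 kcal/mol, is at least twice the gap's, 0.2 kcal/mol; how true the continuum model is lies outside these numbers.

For this pair the gap's move is 0.6 kcal/mol: beyond the 0.5 kcal/mol that covers eight cases of ten; and the order stands: the lower barrier is the cyclopropyl member's in the gas phase and in the conductor-like model of toluene.

How often such an estimate holds was counted on some computed cases of the class; for further cases it may hold less often.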